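`C[C:5](C)=[O+:7][O-:2].COC(=O)CC[SH:4]`

Bonds to make and break, by label: C5-S4, O2-H4 and S4-H4, all readable from this drawing: `C[C:5](C)=[O+:7][O-:2].COC(=O)CC[SH:4]>>COC(=O)CC[S:4][C:5](C)(C)[O:7][OH:2]`. The step drawn here, read from left to right, is an addition of the S-H bond of a single thiol molecule across a carbonyl oxide, computed in the gas phase. Left side, two molecules. The carbonyl oxide is a three-atom unit of C5, O7 and O2. Two methyl groups sit on C5, the drawing puts a double bond between C5 and O7, O7 carries a formal plus charge, and the terminal oxygen O2 carries a formal minus charge. The thiol partner is a methyl ester: a chain of two methylene groups has the ester group at one end and sulfur S4 at the other, and S4 bears H4. Now the changes, as drawn. C5-S4 is a new bond, joining the thiol sulfur to the carbon of the carbonyl oxide. S4-H4 breaks. O2-H4 is a new bond, on the terminal oxygen. C5-O7 drops to a single bond. Both formal charges are gone on the right. Right side, one neutral molecule: a hydroperoxide whose oxygen O2 bears the former H4. C5 is now a saturated carbon bonded to S4 and O7, with its two methyl groups. S4 is a thioether sulfur between C5 and the methylene chain of the ester.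

A single level serves throughout, B3LYP-D3(BJ)/def2-SVP in the gas phase, for geometries and harmonic frequencies too; throughout this class two molecules become one; each reaction energy is the difference between the separate, relaxed molecules of the two sides: what the product side has, less what the reactant side has; free energies are for ideal gases at 298.15 K, each species at 1 atm; the entropy term of a correction is minus that temperature times the change of entropy, so a loss of entropy gives it a plus sign. This step's reaction energy: -39.7 kcal/mol in electronic energy, -23.1 kcal/mol in free energy; the correction is +16.6 kcal/mol. Two molecules end as one, so free motion has turned into vibration: the entropy term alone comes to +12.7 kcal/mol; the remaining +3.9 kcal/mol of the correction comes from zero-point energy and thermal enthalpy. Across all classes, over 30,148 computed steps in which two molecules become one (none larger than 28 non-hydrogen atoms), the corrections centre on a median of +18.1 kcal/mol, with four in five between +16.0 kcal/mol and +19.8 kcal/mol; where no class is known, the rule by the count of molecules serves: add 18.1 kcal/mol to the electronic reaction energy and keep a margin of 2.1 kcal/mol. That margin comes from the classes counted, most of them cycloadditions, and does not hold for every class: many steps that join two molecules add only about 15 kcal/mol. Counting this class alone, 92 steps give a median correction of +17.8 kcal/mol, four in five between +17.0 kcal/mol and +19.1 kcal/mol; the step told here stands under that range. The class's own rule puts the reaction energy in free energy of a further step of the class at its electronic reaction energy plus 17.8 kcal/mol, margin 1.3 kcal/mol, and at least four in five of the counted corrections lie that near the median; a margin here is on the correction alone, not on the reaction energy's own accuracy. On this step, by the count of molecules alone, -39.7 kcal/mol plus 18.1 kcal/mol gives -21.6 kcal/mol, which lies 1.5 kcal/mol from the computed -23.1 kcal/mol: inside the count's margin of 2.1 kcal/mol. The class's rule yields -39.7 kcal/mol plus 17.8 kcal/mol, that is -21.9 kcal/mol, and leaves 1.2 kcal/mol to the computed -23.1 kcal/mol: inside the class's margin of 1.3 kcal/mol; the nearer estimate is the class's; since the class's margin is the longer side of the class's range, a step beyond the end nearer the median can still lie inside that margin.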